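In `c1ccc(N2CC[C:2](=[O+:9][O-:8])[CH2:7]C2)cc1>>c1ccc(N2CC[C:2]([O:9][OH:8])=[CH:7]C2)cc1` one bond has to be made, H7-O8, and one has to be broken, H7-C7. Look at where those atoms stand. The six-membered ring carries a phenyl group on its nitrogen, and C2 is a ring carbon with a double bond to O9. O9 carries a formal positive charge, and O8, bonded to O9, carries a formal negative charge. C7 is the ring carbon next to C2, and it holds H7. So H7 leaves C7 and ends up on O8, and the drawn bonds around C2 change with it: C7-C2 rises to a double bond and C2-O9 drops to a single bond. In the product the formal charges are gone: C2 carries O9, O9 carries O8, and O8 carries the former H7.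

The step drawn here, read from left to right, is a 1,4-shift of a hydrogen from the syn alkyl group of a carbonyl oxide to its end oxygen.

A chemist planning around this molecule has two plain questions. How high is the barrier for this hydrogen move, and how far does that figure differ from one level of theory to another? The saddle point and the minima on both sides were optimised at B3LYP-D3(BJ)/def2-SVP, and each other level here is a single point on those same structures. The level is B3LYP-D3(BJ)/def2-SVP in the gas phase, the energies are given in electronic energy and a barrier is counted from the reactant at its lowest located minimum, unless something else is named.

Take the differences between levels ahead of the barriers themselves. Begin with the level that shares the basis set of the optimisation. Set against B3LYP-D3(BJ)/def2-SVP, B3LYP/def2-SVP//B3LYP-D3(BJ)/def2-SVP moves the barrier, counted from the reactant at its lowest located minimum, by 0.1 kcal/mol: the two values count as about the same; both barriers are in electronic energy in the gas phase. Next comes the same functional as the optimisation, on the other basis set. Set against B3LYP-D3(BJ)/def2-SVP, B3LYP-D3(BJ)/def2-TZVP//B3LYP-D3(BJ)/def2-SVP raises the barrier, counted from the reactant at its lowest located minimum, by 1.5 kcal/mol; both barriers are in electronic energy in the gas phase. Two levels with other functionals remain, both on the basis set just met. Set against B3LYP-D3(BJ)/def2-SVP, ωB97M-V/def2-TZVP//B3LYP-D3(BJ)/def2-SVP moves the barrier, counted from the reactant at its lowest located minimum, by 0.9 kcal/mol: the two values count as about the same; both barriers are in electronic energy in the gas phase. Then the second of the two. Set against B3LYP-D3(BJ)/def2-SVP, ωB97X-D/def2-TZVP//B3LYP-D3(BJ)/def2-SVP raises the barrier, counted from the reactant at its lowest located minimum, by 1.1 kcal/mol; both barriers are in electronic energy in the gas phase.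

Now the barriers themselves, in that same order, for the hydrogen passing from C7 to O8. Keeping the structures of the saddle point and of the minima on both sides as B3LYP-D3(BJ)/def2-SVP gave them, the barrier in electronic energy above the reactant at its lowest located minimum in the gas phase is 16.2 kcal/mol at B3LYP-D3(BJ)/def2-SVP, 16.1 kcal/mol at B3LYP/def2-SVP, 17.7 kcal/mol at B3LYP-D3(BJ)/def2-TZVP, 15.3 kcal/mol at ωB97M-V/def2-TZVP and 17.3 kcal/mol at ωB97X-D/def2-TZVP.

The product `OOC1=CCN(c2ccccc2)CC1` is the other end of the step, and the question left is how its energy stands against that of the reactant `[O-][O+]=C1CCN(c2ccccc2)CC1`, level by level in the same order. The calculation gives a -18.1 kcal/mol reaction energy in electronic energy between the reactant and the product, each at its lowest located minimum at B3LYP-D3(BJ)/def2-SVP in the gas phase. Beside it stands a -19.8 kcal/mol reaction energy in electronic energy between the reactant and the product, each at its lowest located minimum at B3LYP/def2-SVP//B3LYP-D3(BJ)/def2-SVP in the gas phase. Next comes a -17.4 kcal/mol reaction energy in electronic energy between the reactant and the product, each at its lowest located minimum at B3LYP-D3(BJ)/def2-TZVP//B3LYP-D3(BJ)/def2-SVP in the gas phase. Then there is a -21.0 kcal/mol reaction energy in electronic energy between the reactant and the product, each at its lowest located minimum at ωB97M-V/def2-TZVP//B3LYP-D3(BJ)/def2-SVP in the gas phase. The line closes with a -18.4 kcal/mol reaction energy in electronic energy between the reactant and the product, each at its lowest located minimum at ωB97X-D/def2-TZVP//B3LYP-D3(BJ)/def2-SVP in the gas phase.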